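Let me read the structures before anything else. The reactant is `[H]/N=C(\C)CC(N)N`, the product `[H]/N=C(\N)CC(C)N`. With labels the step is `[H]/[N:6]=[C:1](\C)C[CH:5](N)[NH2:2]>>[H]/[N:2]=[C:5](\N)C[CH:1](C)[NH2:6]`. C1 is an imine carbon. It carries a methyl group, the imine nitrogen N6 and a methylene group. That methylene links C1 to C5. C5 carries two amino groups and the hydrogen H5. One of the amino nitrogens is N2, and N2 bears H2.

Now the bonds. C5-H5 breaks and C1-H5 forms, so H5 goes from one carbon to the other across the methylene. N2-H2 breaks and N6-H2 forms, so H2 goes from one nitrogen to the other. As drawn, C5-N2 rises to a double bond and C1-N6 drops to a single bond. The reacting atoms form a ring of six atoms at the transition state.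

What would one expect from the drawing alone? The forecaster reasoned that the product side would be lower in energy, so the transition state should be early. The forecaster judged the carbon-to-carbon hydrogen shift across one methylene to be costly, and it reasoned that the nitrogen-to-nitrogen transfer would only partly compensate. The barrier was therefore expected to be high. On timing, the forecaster pictured H2 moving toward N6 at the start, and it thought that this would make C1 readier to take H5. The path should then run in two stages through one saddle point. Within the carbon event the forecaster expected the breaking of C5-H5 to run ahead of the forming of C1-H5.

Now I walk the path. Two conventions come before any value. For the energies, the level is B3LYP-D3(BJ)/def2-SVP in the gas phase and the energies are given in electronic energy, unless something else is named; a barrier is counted from the minimum at the reactant end of the path. For the bonds, by bond order is meant the Wiberg bond order in the IAO basis.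

I start near the reactant end and look at all four bonds to hydrogen. There, 21% into the stretch of the path in which the bonds change, the electronic energy at B3LYP-D3(BJ)/def2-SVP in the gas phase stands at 43.7 kcal/mol above the minimum at the reactant end of the path; C1-H5 is 1.79 Å long (bond order 0.14), N6-H2 is 1.79 Å long (0.11), C5-H5 is 1.43 Å long (0.64), N2-H2 is 1.04 Å long (0.80).

Where does the saddle point lie? In the calculation, the transition state comes at 41% of the stretch of the path in which the bonds change. On its position: the blind forecast that the transition state would be early holds: judged by how far the bond changes have come, the transition state is early.

How high is it? The path's top gives a barrier in electronic energy above the minimum at the reactant end of the path at B3LYP-D3(BJ)/def2-SVP in the gas phase that comes to 53.6 kcal/mol. A single point on the same geometry gives a barrier in electronic energy above the minimum at the reactant end of the path at ωB97M-V/def2-TZVP//B3LYP-D3(BJ)/def2-SVP in the gas phase that comes to 61.2 kcal/mol. As for the height, the blind forecast of 37.0 kcal/mol for the barrier in electronic energy above the minimum at the reactant end of the path at B3LYP-D3(BJ)/def2-SVP in the gas phase lies 16.6 kcal/mol under the calculated value.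

Which hydrogen moves when? I take the carbon pair against the nitrogen pair. Along the path N2-H2 lags behind C5-H5. On the forming side, along the path C1-H5 changes before N6-H2. The blind forecast that H2 would move first does not hold: H5 leads. For the two bonds to H2, along the path N2-H2 and N6-H2 change together. The blind forecast that the path would run in two stages does not hold: the path has a single stage. Regarding the two bonds to H5, the forecast that C5-H5 would change before C1-H5 along the path has the numbers leaning for it: the bond orders near the reactant end put C5-H5 ahead, though not by enough on every measure for a firm call.

What is left to look at is the product end, again all four bonds to hydrogen. Here 99% into the stretch of the path in which the bonds change, the electronic energy at B3LYP-D3(BJ)/def2-SVP in the gas phase stands at 5.2 kcal/mol above the minimum at the reactant end of the path; C1-H5 is 1.12 Å long (bond order 0.91), N6-H2 is 1.04 Å long (0.81), C5-H5 is 2.20 Å long (0.01), N2-H2 is 1.75 Å long (0.11).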